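`C=[C:1]([O:9]N)[CH:7]=[C:5](C)C`

Making C5-O9 and breaking C1-O9 is the task in `C=[C:1]([O:9]N)[CH:7]=[C:5](C)C>>C=[C:1]=[CH:7][C:5](C)(C)[O:9]N`: what do the structures of this step show, and how does its barrier stand between two kinds of calculation and among its like?

The class of this step gathers steps that start from one molecule, drawn from two public data sets and recomputed alike, in each of which, as here, a carbon-oxygen bond forms, a carbon-oxygen bond breaks, a carbon-carbon single bond becomes a double bond and a carbon-carbon double bond becomes a single bond. Membership goes by the changing bonds and by which of them share an atom, not by what else the molecule bears; the largest member has 10 non-hydrogen atoms.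

The reactant is an open-chain conjugated diene. C1 is an inner carbon of the diene: it carries a terminal methylene group through a double bond, and single bonds to O9 and C7. O9 carries an amino group on its other side. C7 bears one hydrogen and is joined to C5 by a double bond. C5 ends the diene and carries two methyl groups. In the step, C5-O9 forms and C1-O9 breaks, so the oxygen changes its carbon partner. C5-C7 drops to a single bond, and C1-C7 rises to a double bond. At the saddle point, the reacting atoms C1, C7, C5 and O9 form a ring of four atoms. The product is an allene: C1 now stands between two double bonds, to the methylene carbon and to C7, and bears neither oxygen nor hydrogen. C5 now bears O9 as well as its two methyl groups and C7.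

Both barriers are electronic energies in the gas phase, counted from the minimum at the reactant end of the path, on geometries from B3LYP-D3(BJ)/def2-SVP. This step's barrier reads 64.0 kcal/mol at B3LYP-D3(BJ)/def2-SVP and 69.3 kcal/mol at ωB97M-V/def2-TZVP, a move by +5.3 kcal/mol. That move has a median of +0.7 kcal/mol in its class (302 steps computed alike) and runs from -1.5 kcal/mol to +4.4 kcal/mol in eight of ten: this step lies over the upper end of that span. Here the allowance outweighs the class's median move, +0.7 kcal/mol; take the barrier at B3LYP-D3(BJ)/def2-SVP of a next step computed alike and add the median of its class; the barrier at ωB97M-V/def2-TZVP should lie within 3.7 kcal/mol of that: in the class itself that held for eight of ten or more of the steps. If nothing is added, this step's barrier at B3LYP-D3(BJ)/def2-SVP is 5.3 kcal/mol off the one at ωB97M-V/def2-TZVP; the class's median added gives a sum of 64.7 kcal/mol, 4.6 kcal/mol away: outside the allowance. This step is itself among the 302 steps counted.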